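How far along its path does the saddle point of this step lie, and does this step go with its class?

Let us begin with what sits on the reacting atoms in the reaction as drawn, `CC(=O)N[CH2:1][CH2:7][S@@:4](C)=[O:8]>>CC(=O)N[CH:1]=[CH2:7].C[S:4][OH:8]`. C1 is a methylene carbon. It carries the nitrogen of an acetamide group, and one of its two hydrogens is named H1. That nitrogen keeps its own hydrogen and its acetyl group on both sides of the arrow. C7 is the neighbouring methylene carbon, joined to C1 on one side and to the sulfur S4 on the other. S4 bears a methyl group and the oxygen O8, and the drawing marks it as a stereocentre.

As drawn, from left to right, this step is a sulfoxide syn elimination.

Now take the step slowly, atom by atom. On the left stands one molecule, `CC(=O)N[CH2:1][CH2:7][S@@:4](C)=[O:8]`. Read along it and you meet O8, S4, C7, C1 and H1 in one connected chain, with the oxygen at one end and the hydrogen that moves at the other. On the right stand two molecules. One is `[CH2:7]=[CH:1]NC(C)=O`, in which the acetamide nitrogen stays on C1 and C7 has become a terminal methylene carbon. The other is `C[S:4][OH:8]`, methanesulfenic acid, which holds S4 with its methyl group and O8, now carrying the former H1.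

Three changes of connection take the left side to the right side, and they all belong to the same step. The H1-C1 bond breaks. The new H1-O8 bond forms. The C7-S4 bond breaks, and this is what parts the sulfur fragment from the carbon chain. That makes one bond formed and two broken. Meanwhile C1-C7, a single bond on the left, rises to a double bond on the right, and S4-O8 drops from a double bond to a single bond. O8 stays bonded to S4 throughout, and the methyl group stays on S4 as well.

Counted from the minimum at the reactant end of the path, the energies are electronic, at B3LYP-D3(BJ)/def2-SVP in the gas phase; how far a bond has come is measured by the share made of its change in Wiberg bond order from end to end of the path. The barrier comes to 24.9 kcal/mol, the reaction energy to -0.5 kcal/mol. At the saddle point H1-O8 measures 1.25 Å (bond order 0.44), H1-C1 measures 1.37 Å (bond order 0.44) and C7-S4 measures 2.38 Å (bond order 0.44). 51%: so far, on the mean, the three forming and breaking bonds have come at the saddle point; over 65 steps of the class, computed alike, the median is 50%, and the middle eight tenths run from 49% to 52%: this step lies at the upper edge of that span, within a point of its end. These steps split at their median reaction energy, +1.2 kcal/mol: the half with the lower reaction energies has its saddle points at a median of 50%, the other half at 51%: within a point of each other: in this class the two halves do not part; this step is of the half with the lower reaction energies. The 154 classes computed alike, cut in three by their median reaction energies: in the most downhill third (-108.0 kcal/mol to -35.0 kcal/mol) the classes' saddle points lie at a median of 26%, in the middle third at 39%, in the third at the uphill end (-10.0 kcal/mol to +38.3 kcal/mol) at 51%; this step's class, at +1.2 kcal/mol, is of the last third; for related steps textbooks know this direction, the more downhill the earlier the saddle point, as the Hammond postulate. On a next step of this step's class allow for 2 points to either side of the class's median: eight of ten or more of its steps lie within that. Oxidised sulfur needs a larger basis than def2-SVP. With the geometries unchanged, a better level, ωB97M-V/def2-TZVP, gives this step a barrier of 36.2 kcal/mol and a reaction energy of +8.9 kcal/mol. In electronic energy the step is therefore uphill, not downhill. At ωB97M-V/def2-TZVP the median reaction energy for this step's class would be about +10 kcal/mol in place of +1.2 kcal/mol.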